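I look at the drawing first: `N#CC[C:8]#[N+:3][CH-:6][C:10]1=[C:4]([CH3:1])CCCC1>>N#CC/[CH:8]=[N:3]/[CH:6]=[C:10]1/CCCC[C:4]1=[CH2:1]`. C1 is a methyl carbon on the ring carbon C4. C4 is doubly bonded to C10. C10 carries C6, the carbon with the formal negative charge. C6 is bonded to N3, the nitrogen with the formal positive charge, and N3 is triply bonded to C8. C8 carries a cyanomethyl group. The carbocycle has six members.

As drawn, from left to right, this step is a [1,6] shift of hydrogen from a methyl group, cis to the dipole on the far carbon of the vinyl group, to the nitrile carbon of a C-vinyl nitrile ylide, giving a 2-azatriene.

H1 leaves C1, so H1-C1 breaks. H1-C8 forms in the same step. C1-C4 rises to a double bond. C10-C6 rises to a double bond. C4-C10 drops to a single bond. N3-C8 drops from a triple to a double bond.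

That gives me one saddle point to think about. How high is it? What happens to its height when I change the kind of energy? What happens when I change the level? What does a continuum solvent do to it?

I fix the convention now. Energies are given in electronic energy at ωB97M-V/def2-TZVP//B3LYP-D3(BJ)/def2-SVP in the gas phase and a barrier is counted from the reactant at its lowest located minimum, unless something else is named. The step has a 19.4 kcal/mol barrier at ωB97M-V/def2-TZVP//B3LYP-D3(BJ)/def2-SVP in the gas phase, in electronic energy, above the reactant at its lowest located minimum.

Now I walk through the kinds of energy. Zero-point energy comes first, and the step has a 17.1 kcal/mol barrier at ωB97M-V/def2-TZVP//B3LYP-D3(BJ)/def2-SVP in the gas phase, in electronic energy with zero-point energy, above the reactant at its lowest located minimum. Enthalpy gives a 16.3 kcal/mol barrier at ωB97M-V/def2-TZVP//B3LYP-D3(BJ)/def2-SVP in the gas phase, in enthalpy, above the reactant at its lowest located minimum. The harmonic free energy gives a 17.7 kcal/mol barrier at ωB97M-V/def2-TZVP//B3LYP-D3(BJ)/def2-SVP in the gas phase, in free energy (harmonic, 1 atm), above the reactant at its lowest located minimum.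

The standard state is the concentration, or the pressure, assigned to every dissolved species when its free energy is counted. Changing it gives a 17.7 kcal/mol barrier at ωB97M-V/def2-TZVP//B3LYP-D3(BJ)/def2-SVP in the gas phase, in free energy (harmonic, 1 M), above the reactant at its lowest located minimum. With the low modes treated after Grimme, I get a 17.9 kcal/mol barrier at ωB97M-V/def2-TZVP//B3LYP-D3(BJ)/def2-SVP in the gas phase, in free energy (low modes after Grimme, 1 atm), above the reactant at its lowest located minimum. With the standard state changed as well, I get a 17.9 kcal/mol barrier at ωB97M-V/def2-TZVP//B3LYP-D3(BJ)/def2-SVP in the gas phase, in free energy (low modes after Grimme, 1 M), above the reactant at its lowest located minimum.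

Next I keep the geometries and swap the level. One set of structures, the saddle point and the minima on both sides as optimised at B3LYP-D3(BJ)/def2-SVP, gives a barrier in electronic energy above the reactant at its lowest located minimum in the gas phase of 15.8 kcal/mol at B3LYP-D3(BJ)/def2-SVP, 15.9 kcal/mol at B3LYP-D3(BJ)/6-31G(d), 18.6 kcal/mol at M06-2X/6-31G(d), 18.5 kcal/mol at ωB97X-D/def2-TZVP and 19.4 kcal/mol at ωB97M-V/def2-TZVP.

Now I take each shift against the level of the geometry. For the first comparison, with B3LYP-D3(BJ)/def2-SVP as the reference, B3LYP-D3(BJ)/6-31G(d)//B3LYP-D3(BJ)/def2-SVP moves the barrier, counted from the reactant at its lowest located minimum, by no more than 0.1 kcal/mol, in electronic energy in the gas phase: the two values count as about the same. For the second, with B3LYP-D3(BJ)/def2-SVP as the reference, M06-2X/6-31G(d)//B3LYP-D3(BJ)/def2-SVP gives a barrier, counted from the reactant at its lowest located minimum, that is 2.8 kcal/mol higher, in electronic energy in the gas phase. For the third, with B3LYP-D3(BJ)/def2-SVP as the reference, ωB97X-D/def2-TZVP//B3LYP-D3(BJ)/def2-SVP gives a barrier, counted from the reactant at its lowest located minimum, that is 2.7 kcal/mol higher, in electronic energy in the gas phase.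

Solvent comes last, and three continuum treatments remain. In the first, at B3LYP-D3(BJ)/def2-SVP, in electronic energy, a conductor-like polarizable continuum model of acetonitrile in place of the gas phase raises the barrier, counted from the reactant at its lowest located minimum, by 1.8 kcal/mol. In the second, at B3LYP-D3(BJ)/def2-SVP, in electronic energy, the SMD (solvation model based on density) continuum model of acetonitrile in place of the gas phase raises the barrier, counted from the reactant at its lowest located minimum, by 2.6 kcal/mol. In the third, at B3LYP-D3(BJ)/def2-SVP, in electronic energy, the SMD (solvation model based on density) continuum model of toluene in place of the gas phase raises the barrier, counted from the reactant at its lowest located minimum, by 1.7 kcal/mol.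

Now I go to the end of the path. The step has a -17.3 kcal/mol reaction energy at ωB97M-V/def2-TZVP//B3LYP-D3(BJ)/def2-SVP in the gas phase, in electronic energy, between the minima at the two ends of the path. The step shows a -12.5 kcal/mol reaction energy at B3LYP-D3(BJ)/def2-SVP in the gas phase, in electronic energy, between the minima at the two ends of the path.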